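Both reactions start from the same alkene, `C/C=C/Br`, and both hand it one oxygen from a peroxy acid. Written out for the pentafluorophenyl member, the step is `C/[CH:7]=[CH:4]/Br.Fc1c(F)c(F)c([C:1](=[O:5])[O:6][OH:3])c(F)c1F>>C[C@@H:7]1[C@@H:4](Br)[O:3]1.Fc1c(F)c(F)c([C:1]([OH:5])=[O:6])c(F)c1F`. C7-O3 and C4-O3 form, O3-O6 breaks, O3-H3 breaks and H3-O5 forms. C4-C7 and C1-O5 drop to single bonds and O6-C1 rises to a double bond. The alkene ends up as `C[C@H]1O[C@@H]1Br`, and the acid is left as `O=C(O)c1c(F)c(F)c(F)c(F)c1F`. That oxygen-bearing product has a three-membered ring.

What differs is one group. The acid `[O:5]=[C:1]([O:6][OH:3])c1c(F)c(F)c(F)c(F)c1F` carries pentafluorophenyl on C1, and `[O:5]=[C:1]([O:6][OH:3])c1ccc(Cl)cc1` carries 4-chlorophenyl on C1. O5 gains a bond to the former H3 and O6 loses its bond to O3. C1 keeps both of these oxygens as neighbours, and the group sits one atom away from them. Between the group and the alkene carbons stand C1, O6 and O3.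

How high is the barrier with each group? Does the swap show at the bonds closest to the group, H3-O5 and O3-O6, or out at the alkene carbons? Where does each reaction end up?

The level is ωB97M-V/def2-TZVP//B3LYP-D3(BJ)/def2-SVP in the gas phase, the energies are given in electronic energy and a barrier is counted from the separated molecules, unless something else is named. In the calculation, going from the 4-chlorophenyl member to the pentafluorophenyl member lowers the barrier in electronic energy above the separated molecules at ωB97M-V/def2-TZVP//B3LYP-D3(BJ)/def2-SVP in the gas phase by 2.1 kcal/mol, from 25.0 kcal/mol to 22.9 kcal/mol.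

Bond orders are Wiberg bond orders in the IAO basis, at B3LYP-D3(BJ)/def2-SVP. Now to the two transition states, starting at O5, the atom next to C1 that picks up H3. Here H3-O5 at the transition state of the pentafluorophenyl member, 1.67 Å, is longer than that bond at the transition state of the 4-chlorophenyl member, 1.61 Å. Across the forming and breaking bonds, one optimised structure has C7-O3 at 1.96 Å and C4-O3 at 2.24 Å and H3-O5 at 1.67 Å and O3-H3 at 1.00 Å and O3-O6 at 1.83 Å at the transition state of the pentafluorophenyl member. The other has C7-O3 at 1.95 Å and C4-O3 at 2.21 Å and H3-O5 at 1.61 Å and O3-H3 at 1.01 Å and O3-O6 at 1.84 Å at the transition state of the 4-chlorophenyl member. Set side by side, the two members are about the same in the C7-O3 distance, the O3-H3 distance, the O3-O6 distance, the mean share of their change in bond order that the several forming and breaking bonds have made and the synchronicity, all at the transition state.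

What about the alkene carbons? At C7 and C4, C4-O3 at the transition state of the pentafluorophenyl member, 2.24 Å, is longer than C7-O3, 1.96 Å, and C4-O3 at the transition state of the 4-chlorophenyl member, 2.21 Å, is longer than C7-O3, 1.95 Å.

How do the two bonds at the oxygens next to C1 stand against each other? O3-O6 is further along than H3-O5 at the transition state of the pentafluorophenyl member, and at the transition state of the 4-chlorophenyl member, H3-O5 is less advanced than O3-O6. For the place of the saddle point on the path, the transition state is early in both members.

At the products, the reaction energy in electronic energy between the separate, relaxed molecules of the two sides at ωB97M-V/def2-TZVP//B3LYP-D3(BJ)/def2-SVP in the gas phase for the 4-chlorophenyl member, -52.2 kcal/mol, and that for the pentafluorophenyl member, -52.8 kcal/mol, are about the same.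

And the H3-O5 distance at the transition state: does it go along with the barrier in this pair?

In this pair the lower barrier in electronic energy above the separated molecules at ωB97M-V/def2-TZVP//B3LYP-D3(BJ)/def2-SVP in the gas phase goes with the longer H3-O5 distance at the transition state.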